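Bonds to make and break, read off the drawn step: `CC(C)(C)Oc1cc[n:7][c:5]([N:9]=[N+:1]=[N-:3])c1>>CC(C)(C)Oc1cc[n:7]2[c:5](c1)[n:9][n:1][n:3]2`. The step drawn here, read from left to right, is an azide-tetrazole ring closure. N7-N3 forms, and it is the one new bond between atoms that start apart. No bond breaks: every atom keeps the neighbours it starts with. C5-N9, drawn single in the reactant, gains double-bond character.

The reactant is a pyridine with two substituents. N7 is the ring nitrogen; it carries no hydrogen and no substituent in the drawing. One of its two ring neighbours is C5, and the other is a ring carbon bearing hydrogen. C5 carries the azide chain through N9 and has no hydrogen either. The chain runs N9, N1, N3, with double bonds drawn between neighbours. N1 carries the positive formal charge, N3 the negative one, and N9 none. The end atom N3 has N1 as its one neighbour, and N7 is its partner in the new bond.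

Away from the reacting atoms, a tert-butoxy group stands on the ring carbon para to N7. One ring carbon bearing hydrogen separates that carbon from C5. Neither the ether oxygen nor the tert-butyl carbons appear among the changing bonds.

The product is a fused bicycle. A new five-membered ring of N7, C5, N9, N1 and N3, four nitrogens and one carbon, shares N7 and C5 with the six-membered ring. N7 now bears three ring bonds, N3 bears two nitrogens, and the drawing has no formal charges left.

The geometries come from B3LYP-D3(BJ)/def2-SVP; the barriers, electronic energies in the gas phase, count from the reactant at its lowest located minimum. From B3LYP-D3(BJ)/def2-SVP to B3LYP-D3(BJ)/def2-TZVP this step's barrier goes from 20.0 kcal/mol to 19.9 kcal/mol: by -0.1 kcal/mol. Of its class 355 steps are computed alike: for them that move has a median of -0.1 kcal/mol, and eight of ten lie between -0.5 kcal/mol and +0.7 kcal/mol: this step lies inside that span. Between B3LYP-D3(BJ)/def2-SVP and B3LYP-D3(BJ)/def2-TZVP the class's median move is small, -0.1 kcal/mol: on a next step of this class computed alike it is the allowance that counts: 0.8 kcal/mol around the barrier at B3LYP-D3(BJ)/def2-SVP with the median added, as in eight of ten or more of these steps. For this step the sum is 19.9 kcal/mol and the barrier at B3LYP-D3(BJ)/def2-TZVP 19.9 kcal/mol: 0.0 kcal/mol apart, within the allowance.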